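`CC(C)/[CH:6]=[S+:9]/[O-:3].CC(C)[C:1]#[C:7]C`

Start with the bonds that have to be made: C6-C1 and O3-C7 are the two new ones in `CC(C)/[CH:6]=[S+:9]/[O-:3].CC(C)[C:1]#[C:7]C>>CC(C)[C@H:6]1[S:9][O:3][C:7](C)=[C:1]1C(C)C`. Now take the drawing apart with me. In the sulfine `CC(C)/[CH:6]=[S+:9]/[O-:3]`, you see C6 carrying an isopropyl group and one hydrogen, joined by a double bond to S9, and S9 is joined to O3. The drawing puts a formal plus charge on S9 and a formal minus charge on O3. In the alkyne `C[C:7]#[C:1]C(C)C`, C1 and C7 share a triple bond; C1 carries an isopropyl group and C7 carries a methyl group.

Now go to the right side of the arrow, `C[C:7]1=[C:1](C(C)C)[C@@H:6](C(C)C)[S:9][O:3]1`. Count the ring there: C6, S9, O3, C7 and C1, five atoms. What else has to change, apart from the two new bonds? C6-S9 drops to a single bond. C1-C7 goes from a triple bond to a double bond. Both formal charges are gone on the right side. Nothing is drawn as breaking outright: the atoms that start out joined stay joined.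

The step drawn here, read from left to right, is a 1,3-dipolar cycloaddition of a sulfine (a thiocarbonyl oxide) to an alkyne.

The drawing tells you nothing about energies, so we turn to the calculation. What is open is where the transition state lies, how high it stands and how the two new bonds share the work. Take two conventions along. Note that unless something else is named, an energy here is an electronic energy at B3LYP-D3(BJ)/def2-SVP in the gas phase, and a barrier is counted from the complex of the two partners. Also, by bond order is meant the Wiberg bond order in the IAO basis.

Where on the path does the transition state lie? The transition state comes at 40% of the stretch of the path in which the bonds change. Keep your eye on C6-C1 and O3-C7 there. 40% into the stretch of the path in which the bonds change, the electronic energy at B3LYP-D3(BJ)/def2-SVP in the gas phase stands at 19.3 kcal/mol above the complex of the two partners; C6-C1 is 2.23 Å long (bond order 0.35), O3-C7 is 2.20 Å long (0.27). How far have the changes come by then, taken all in all? Judged by how far the bond changes have come, the transition state is early.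

How high is the climb to that point? The calculation puts it at a barrier of 19.3 kcal/mol in electronic energy above the complex of the two partners at B3LYP-D3(BJ)/def2-SVP in the gas phase. Beside it stands a barrier of 26.5 kcal/mol in electronic energy above the complex of the two partners at ωB97M-V/def2-TZVP//B3LYP-D3(BJ)/def2-SVP in the gas phase.

Does the change come in one go, or in separate stages? Along the path the bonds change in one stage. And do C6-C1 and O3-C7 change together or one after the other? C6-C1 reaches half of its change at 50% of the stretch of the path in which the bonds change, and O3-C7 reaches half of its change at 58% of that stretch.

Now go on along the path and look again at C6-C1 and O3-C7. What do you find there? 99% into the stretch of the path in which the bonds change, the electronic energy at B3LYP-D3(BJ)/def2-SVP in the gas phase stands at 33.8 kcal/mol below the complex of the two partners; C6-C1 is 1.62 Å long (bond order 0.96), O3-C7 is 1.43 Å long (0.98). The point at 99% of that stretch is not the path's end: its energy stands 21.1 kcal/mol above the minimum at the product end of the path. The calculation gives a reaction energy of -54.9 kcal/mol in electronic energy between the minima at the two ends of the path at B3LYP-D3(BJ)/def2-SVP in the gas phase. A basis as small as def2-SVP describes oxidised sulfur poorly. This step's reaction energy is better taken from ωB97M-V/def2-TZVP, which on the same geometries gives -46.1 kcal/mol.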